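What could the forecaster see? It had the structures, the bonds that change, the level, the medium and the question asked. It had no number of the calculation: no energy, no length, no bond order.

The drawn step is `[CH3:5][OH:8].c1cncc([C:7](C2CC2)=[O:1])c1>>[CH2:5]=[O:8].c1cncc([C@@H:7](C2CC2)[OH:1])c1`. As drawn, from left to right, this step is an uncatalysed transfer of two hydrogens from an alcohol to a carbonyl group. Partner A is `[CH3:5][OH:8]`, which bears H5, C5, H8 and O8, and partner B is `[O:1]=[C:7](c1cccnc1)C1CC1`, which bears O1 and C7. The drawing alone tells us which atoms move: H5 leaves C5 for C7, and H8 leaves O8 for O1. Two bonds form, H5-C7 and H8-O1, and two break, H5-C5 and O8-H8. C5-O8 rises to a double bond, and C7-O1 drops to a single bond. C7 carries a pyridine ring and a three-membered ring.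

What can be reasoned from that alone? The forecaster reasoned that no metal or acid would hold the two oxygens together or polarise the carbonyl group. It reasoned that the conjugated carbonyl at C7 would be a reluctant acceptor. The forecaster argued that the step would be uphill because the new carbonyl would be less stabilised than the conjugated one. From these points the forecaster inferred a figure for the electronic barrier. For the lengths, the forecaster pictured H5 roughly midway between the two carbons and H5-C5 stretched accordingly. The forecaster expected the proton transfer between the oxygens to be easier, and O8-H8 should be only moderately lengthened. The forecaster concluded that the transition state would be central overall.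

Each of these claims needs its own test, and the structure comes before the energy. What sort of point stands at the top of the path? The calculation finds a single imaginary frequency of 1310i cm-1.

What has happened to the carbon-side bond that breaks? The path opens with H5-C5 measuring 1.11 Å at the reactant end of the path, and then comes H5-C5 measuring 1.34 Å at the transition state; the forecast of 1.38 Å for H5-C5 came out 0.04 Å too long, which counts as a hit.

The oxygen side needs the same check. It starts from O8-H8 measuring 0.97 Å at the reactant end of the path and reaches O8-H8 measuring 1.28 Å at the transition state. The forecast of 1.12 Å for O8-H8 came out 0.16 Å too short.

And the two bonds that form? The optimised structure has H5-C7 measuring 1.36 Å and H8-O1 measuring 1.12 Å. Their final values are H5-C7 measuring 1.11 Å at the product end of the path and H8-O1 measuring 0.97 Å.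

Lengths of different bonds still need a common scale. By bond order is meant the Wiberg bond order in the IAO basis, by charge the IAO charge, at B3LYP-D3(BJ)/def2-SVP. How far has each bond come on that scale? Around H5, H5-C5 stands at 51% of its change in bond order at the transition state, and H5-C7 stands at 48% of its change in bond order. H5-C5 and H5-C7 are about equally far along at the transition state. Around H8, O8-H8 stands at 61% of its change in bond order at the transition state, and H8-O1 stands at 62% of its change in bond order. At the transition state, H8-O1 and O8-H8 are about equally far along. Over all four bonds, the figure is this: on average the four forming and breaking bonds stand at 56% of their change in bond order at the transition state. The blind forecast that the transition state would be central holds: the saddle point is central.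

Does the path hide an intermediate stop between the two ends? Along the path the bonds change in one stage, and along the path H8-O1 and H5-C7 change together.

Does charge pass between the molecules on the way? Partner A has given up 0.19 e of charge at the transition state, and partner B has taken up 0.19 e of charge at the transition state.

Now the energy, where the convention has to be stated. Barriers are counted from the separated molecules; unless something else is named they are given in electronic energy, in the gas phase, at ωB97M-V/def2-TZVP//B3LYP-D3(BJ)/def2-SVP. Which orbital pairing lies closer? In the calculation, the gap from the HOMO of partner A to the LUMO of partner B at B3LYP-D3(BJ)/def2-SVP, 5.3 eV, is smaller than the gap from the HOMO of partner B to the LUMO of partner A at B3LYP-D3(BJ)/def2-SVP, 8.4 eV.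

What does it cost to bring the molecules into this shape? The bill opens with 59.9 kcal/mol of electronic energy to distort partner A into its transition-state shape at B3LYP-D3(BJ)/def2-SVP in the gas phase. Next stands 16.9 kcal/mol of electronic energy to distort partner B into its transition-state shape at B3LYP-D3(BJ)/def2-SVP in the gas phase. Against these two items stands an electronic interaction energy of -51.4 kcal/mol between the two distorted partners at the transition state at B3LYP-D3(BJ)/def2-SVP in the gas phase. The 59.9 kcal/mol of electronic energy to distort partner A, the 16.9 kcal/mol of electronic energy to distort partner B and the electronic interaction energy of -51.4 kcal/mol between them add up to the barrier of 25.4 kcal/mol in electronic energy above the separated molecules at B3LYP-D3(BJ)/def2-SVP in the gas phase.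

And the balance of the whole step? Here the calculation has a reaction energy of 11.7 kcal/mol in electronic energy between the separate, relaxed molecules of the two sides at ωB97M-V/def2-TZVP//B3LYP-D3(BJ)/def2-SVP in the gas phase.

One question remains, the height itself. The calculation arrives at a barrier of 34.2 kcal/mol in electronic energy above the separated molecules at ωB97M-V/def2-TZVP//B3LYP-D3(BJ)/def2-SVP in the gas phase. The blind forecast of 41.0 kcal/mol for the barrier in electronic energy above the separated molecules at ωB97M-V/def2-TZVP//B3LYP-D3(BJ)/def2-SVP in the gas phase came out 6.8 kcal/mol too high.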